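In `c12c(c(C(=O)OC)sc1ccc[n:9]2)Nc1c(cc(OC)cc1)N.C([CH2:7][Br:6])=C>>c1(c(sc2ccc[n+:9](c21)[CH2:7]C=C)C(OC)=O)Nc1c(cc(cc1)OC)N.[Br-:6]` one bond has to be made and one broken: N9-C7 forms and C7-Br6 breaks. What happens here is a substitution of halide by a pyridine-type ring nitrogen. The substrate is a fused bicycle, a six-membered ring carrying one nitrogen joined to a five-membered ring carrying sulfur. The sulfur ring bears the methyl ester and a secondary amine, and that amine links an aryl ring with a methoxy group and a primary amino group. The substrate thus holds three nitrogens, and the reaction as drawn engages the ring nitrogen, N9. In the reactant N9 has only its two ring neighbours; in the product it bears the allyl chain through C7 and a formal positive charge. C7 is the methylene carbon of the allyl bromide, and Br6 appears in the product as bromide.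

How high is the saddle point between these two sides? And how does the answer change with the kind of energy quoted, and with the reference chosen? The measure is gas-phase electronic energy, from the separated molecules, unless noted. The coordinates and energies were computed with the neural network potential OrbMol v2. The calculation assigns the step a barrier of 22.8 kcal/mol, in electronic energy, above the isolated molecules. The path was traced from one initial conformer.

What becomes of this figure in free energy? In the treatment of low modes after Grimme, the entropy of each vibration lies between that of a harmonic oscillator and that of a free rotor, closer to the rotor the softer the vibration, while zero-point energy and enthalpy stay harmonic. The barrier counted from the separated molecules goes up by 15.2 kcal/mol as free energy (298 K, 1 atm, low modes treated after Grimme) takes the place of electronic energy. The step then carries a barrier of 38.0 kcal/mol, in free energy, above the separate molecules.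

From where is the barrier to be counted: with the substrate and the allyl bromide apart, or with the two partners held in one structure? From the two partners' complex the electronic barrier is 8.5 kcal/mol higher than from the isolated molecules. The electronic value for the second choice is a barrier of 31.3 kcal/mol, in electronic energy, above the complex of both partners. Its free-energy counterpart is a barrier of 33.3 kcal/mol, in free energy, above the two partners' complex. The potential was built to copy ωB97M-V with def2-TZVPD.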